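Start with what you can read off the drawing, `N#C[C@H](CO)[NH:9][CH3:2]>>N#C[C@H](CO)[NH2+:9][CH2-:2]`: N9 is a secondary amine nitrogen with one hydrogen of its own, the methyl carbon C2 on one side and, on the other, a stereocentre that bears a cyano group, a hydroxymethyl group and a hydrogen. A hydrogen-nitrogen bond forms and a carbon-hydrogen bond breaks: this pattern the step shares with the other members of its class, steps that start from one molecule, all from two public data sets, all recomputed alike. The class takes in which changing bonds share an atom and leaves out all else in a structure; in size the members go up to 9 non-hydrogen atoms. What stands around the reacting atoms in this open chain? The cyano carbon and the hydroxymethyl carbon each lie two bonds from N9 and three bonds from C2. Which atom gives up a hydrogen? C2 does, one of its three, and that hydrogen is H2: the C2-H2 bond breaks. Which atom takes it? N9 does: the N9-H2 bond forms. Where does H2 end up, then? C2 and N9 are directly bonded, so H2 passes from one atom to its neighbour. And what is new in the product? N9 now bears two hydrogens and a formal positive charge, while C2 is a methylene end with two hydrogens and a formal negative charge; the two charges cancel over the molecule. On geometries from B3LYP-D3(BJ)/def2-SVP throughout: electronic energies in the gas phase, with barriers from the minimum at the reactant end of the path. The barrier of this step: 90.0 kcal/mol at B3LYP/def2-SVP; 89.7 kcal/mol at B3LYP-D3(BJ)/def2-SVP; the move, -0.3 kcal/mol. Over 223 steps of the class, computed alike, that change has a median of -0.2 kcal/mol; its middle eight tenths run from -0.6 kcal/mol to +0.2 kcal/mol: this step lies inside that span. A small median move, -0.2 kcal/mol: the allowance is what to mind; for a next step computed alike expect the barrier at B3LYP-D3(BJ)/def2-SVP within 0.4 kcal/mol of its barrier at B3LYP/def2-SVP plus the class's median: eight of ten or more of the counted steps lay inside. If nothing is added, this step's barrier at B3LYP/def2-SVP is 0.3 kcal/mol off the one at B3LYP-D3(BJ)/def2-SVP; the sum with the median, 89.8 kcal/mol, is 0.1 kcal/mol off, within the allowance. This step is itself among the 223 steps counted.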